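Exam question: follow this step along its path, from the reactant end to the product end, and give the place and the height of its barrier.

At the reactant end stand two separate structures, `[CH:5]#[N+:6][S-:4]` and `C/[N:8]=[CH:9]/CC(F)F`. Drawn as one equation, the step is `[CH:5]#[N+:6][S-:4].C/[N:8]=[CH:9]/CC(F)F>>C[N:8]1[S:4][N:6]=[CH:5][C@H:9]1CC(F)F`. The step drawn here, read from left to right, is a 1,3-dipolar cycloaddition of a nitrile sulfide to an imine. This way round is one of two ways in which these two partners could add; calculation alone does not settle which way such partners take in an experiment.

In the left-hand partner, C5 carries one hydrogen and is joined by a triple bond to N6; N6 bears the positive formal charge and is joined to S4, which bears the negative one. In the other partner, N8 carries a methyl group and is joined by a double bond to C9; C9 carries one hydrogen and a methylene group that leads on to a carbon with two fluorine atoms. Two bonds form: C5-C9 and S4-N8. Each of the new bonds joins one end of the three-atom chain of C5, N6 and S4 to one end of the bond between C9 and N8. C9-N8 drops to a single bond. C5-N6 is drawn triple on the left and double on the right. The five ring atoms of the drawn product are N8, S4, N6, C5 and C9, and it bears no formal charges. N8 keeps its methyl group, and C9 keeps its side chain and is drawn as a stereocentre.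

In what follows, energies are given in electronic energy at B3LYP-D3(BJ)/def2-SVP in the gas phase and a barrier is counted from the complex of the two partners, unless something else is named. The bond orders are of Wiberg's kind, in the IAO basis.

Along the path the atoms to look at are the pairs C5 and C9, and S4 and N8, each of which ends up bonded in the ring: at 24% of the stretch of the path in which the bonds change, the electronic energy at B3LYP-D3(BJ)/def2-SVP in the gas phase is 13.0 kcal/mol above the complex of the two partners, with C5-C9 at 2.30 Å (bond order 0.19), S4-N8 at 2.69 Å (0.15).

Where does the transition state lie? The transition state lies at 36% of the stretch of the path in which the bonds change. How high does it stand above the complex? The calculation gives a barrier of 14.6 kcal/mol above the complex of the two partners, in electronic energy at B3LYP-D3(BJ)/def2-SVP in the gas phase. Beside it stands a barrier of 18.0 kcal/mol above the complex of the two partners, in electronic energy at ωB97M-V/def2-TZVP//B3LYP-D3(BJ)/def2-SVP in the gas phase. How far have the bond changes come at this saddle point? Judged by how far the bond changes have come at the transition state, 33% on average (under 40% early, over 60% late), the transition state is early; the per cent of the stretch says where it lies on the way, which is another measure. Along the path the bonds change in one stage.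

Beyond the saddle point, the same four atoms C5, C9, S4 and N8 are again the ones to look at: at 51% of the stretch of the path in which the bonds change, the electronic energy at B3LYP-D3(BJ)/def2-SVP in the gas phase is 10.4 kcal/mol above the complex of the two partners, with C5-C9 at 1.87 Å (bond order 0.64), S4-N8 at 2.52 Å (0.47).

At 51% of that stretch the path is not yet at its end: the energy there lies 37.4 kcal/mol above the minimum at the product end of the path. The step as a whole has a reaction energy that comes to -27.0 kcal/mol between the minima at the two ends of the path, in electronic energy at B3LYP-D3(BJ)/def2-SVP in the gas phase. On the same geometries the more reliable ωB97M-V/def2-TZVP gives this step a reaction energy of -37.2 kcal/mol.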